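Study note, reading the drawing: `CC(C)C[C@H:3]1[CH2:8][C:7](=O)[CH2:5]1>>CC(C)C[CH:3]=[CH2:5].O=[C:7]=[CH2:8]`. C3 carries the isobutyl group and one hydrogen and is bonded to the ring methylenes C8 and C5; C7, the carbonyl carbon, is bonded to those same two methylenes. As drawn, from left to right, this step is a [2+2] cycloreversion of a cyclobutanone to a ketene and an alkene. The left side is one molecule, with four carbons in its ring and the isobutyl group as its only substituent. The right side is two separate molecules. One is the alkene `CC(C)C[CH:3]=[CH2:5]`, a terminal alkene with the isobutyl group on C3 and with C5 as its methylene end. The other is the ketene `O=[C:7]=[CH2:8]`, with C8 as its methylene end and C7 as the central carbon, bonded to the oxygen. C8-C3 breaks and C5-C7 breaks. C3-C5 rises to a double bond, and C8-C7 rises to a double bond. The comparison is of electronic energies in the gas phase; a reaction energy is the difference between the separate, relaxed molecules of the two sides; both levels are run on one set of geometries, from B3LYP-D3(BJ)/def2-SVP. For this step the calculation gives a reaction energy of 24.2 kcal/mol at M06-2X/def2-TZVP and of 26.4 kcal/mol at ωB97M-V/def2-TZVP: the reaction energy shifts by +2.2 kcal/mol. Over 53 counted steps of this class, the shift has a median of +2.3 kcal/mol, eight of ten from +2.0 kcal/mol to +2.7 kcal/mol; among those counted, this step lies inside that span. On a further step of the class, the reaction energy at ωB97M-V/def2-TZVP is estimated as the one at M06-2X/def2-TZVP plus 2.3 kcal/mol, allowing 0.4 kcal/mol (how far that span reaches from its median); that margin is on the change of level alone. Worked on this step, 24.2 kcal/mol plus 2.3 kcal/mol makes 26.5 kcal/mol; the value computed at ωB97M-V/def2-TZVP is 26.4 kcal/mol; the difference, 0.1 kcal/mol, is inside the margin.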